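`Br[C:4]#[N+:3][O-:9].COC(=O)[C:8]#[N:2]`

Which bonds have to be made and which give up bond order, among C4, N3, O9, C8 and N2, is read from the drawn reaction `Br[C:4]#[N+:3][O-:9].COC(=O)[C:8]#[N:2]>>COC(=O)[c:8]1[o:9][n:3][c:4](Br)[n:2]1`. The step drawn here, read from left to right, is a 1,3-dipolar cycloaddition of a nitrile oxide to a nitrile. The nitrile oxide `Br[C:4]#[N+:3][O-:9]` is built on the chain C4, N3, O9: C4 carries a bromine atom and is joined to N3 by a triple bond, N3 bears a formal positive charge, and O9, bound to N3 by a single bond, bears a formal negative charge. The nitrile `COC(=O)[C:8]#[N:2]` has its triple bond between C8 and N2. C8 carries a methyl ester group through the carbonyl carbon, and N2 is terminal, with no further substituent. The ester group stands outside the bonds that change, and it is drawn alike on both sides. Two bonds form, both between the two molecules: C4-N2 joins the bromine-bearing carbon of the nitrile oxide to the nitrogen of the nitrile, and O9-C8 joins the oxygen of the nitrile oxide to the ester-bearing carbon of the nitrile. No atom leaves either molecule, and every atom of both reactants is found in the product. C4-N3 and N2-C8 are drawn as triple bonds in the reactants, and N3-O9 is drawn as a single bond on both sides. At the saddle point the reacting atoms form a ring of five atoms. The product `COC(=O)[c:8]1[o:9][n:3][c:4](Br)[n:2]1` has a new five-membered ring of C8, O9, N3, C4 and N2; the formal charges are gone, C4 bears the bromine atom and C8 bears the ester group. Gas phase, electronic energies, barriers from the separated molecules; the geometries come from B3LYP-D3(BJ)/def2-SVP. Between B3LYP-D3(BJ)/def2-SVP and B3LYP-D3(BJ)/def2-TZVP this step's barrier moves by +1.4 kcal/mol: from 7.4 kcal/mol to 8.8 kcal/mol. That move has a median of +2.8 kcal/mol in its class (32 steps computed alike) and runs from +1.9 kcal/mol to +3.6 kcal/mol in eight of ten: this step lies under the lower end of that span. The barrier at B3LYP-D3(BJ)/def2-SVP with the class's median added came within 0.9 kcal/mol of the barrier at B3LYP-D3(BJ)/def2-TZVP in eight of ten or more of these steps: allow for as much on a next step of the class. This step's own sum, 10.2 kcal/mol, misses its barrier at B3LYP-D3(BJ)/def2-TZVP by 1.4 kcal/mol: more than the allowance; taken as it is, the barrier at B3LYP-D3(BJ)/def2-SVP misses that at B3LYP-D3(BJ)/def2-TZVP by 1.4 kcal/mol; this step is itself among the 32 steps counted.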